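In `COC(=O)O[C@H]1C[C@:6]2(C)[N:8]=[N:3][C@H:1]1[N:4]=[N:5]2`, C6 carries a methyl group and a methylene carbon, while C1 carries a hydrogen and sits next to the ring carbon that bears the methyl carbonate group. Both are bridgeheads of a bicyclic cage with three two-atom bridges. One bridge is the azo unit N5 and N4, a second is the azo unit N8 and N3, and the third is the methylene carbon with the carbonate-bearing carbon. Any two of the bridges close a six-membered ring. Each bridgehead is bonded to one nitrogen of each azo unit: C6 to N5 and N8, C1 to N4 and N3.

The step drawn here, read from left to right, is a retro-Diels-Alder loss of dinitrogen from the bicyclic adduct of an azine and an alkene.

The bonds C6-N8 and N3-C1 break, and N8 and N3 leave as `N#N`. In the same step C6-N5 rises to a double bond, C1-N4 rises to a double bond and N4-N5 drops to a single bond. This leaves the six-membered ring of `COC(=O)O[C@@H]1[CH:1]=[N:4][N:5]=[C:6](C)C1`, whose ring atoms are C6, N5, N4, C1, the carbonate-bearing carbon and the methylene carbon. In that ring C6 keeps its methyl group and C1 keeps its hydrogen. The methyl carbonate group stays on its ring carbon, and none of its bonds changes.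

From these structures the forecaster reasoned that the step would release a great deal of energy. Forming the triple bond of dinitrogen and a conjugated ring should supply that driving force. The forecaster concluded that so strong a driving force would make the transition state resemble the reactant and come early. The forecaster expected a single stage through one transition state. Breaking both bonds at once should let N8-N3 shorten toward a triple bond while the ring double bonds develop in the same motion. The forecaster judged the two breaking bonds to be unequal. The forecaster argued that C6-N8 would be the weaker bond because of the methyl group on C6. Any radical or cationic character should be better stabilised at C6 than at C1. The forecaster expected C6-N8 to change before N3-C1 along the path. Both bonds should still break in the same stage. The forecaster inferred a value for the barrier from the range that bridged azo cages should show.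

The path runs from the cage at the reactant end to the two separate molecules at the product end. The quantities to watch along it are the energy and the state of the two breaking bonds. Barriers are counted from the minimum at the reactant end of the path; unless something else is named they are given in electronic energy, in the gas phase, at B3LYP-D3(BJ)/def2-SVP. The bond orders are of Wiberg's kind, in the IAO basis and the charges are IAO charges.

On the climb toward the saddle point, the lengths of C6-N8 and N3-C1 and their bond orders are what to look at. 26% into the stretch of the path in which the bonds change, the electronic energy at B3LYP-D3(BJ)/def2-SVP in the gas phase stands at 9.1 kcal/mol above the minimum at the reactant end of the path; C6-N8 is 1.80 Å long (bond order 0.60), N3-C1 is 1.75 Å long (0.65).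

Where does the transition state lie on this stretch? The transition state comes at 30% of the stretch of the path in which the bonds change. The blind forecast that the transition state would be early does not hold: judged by how far the bond changes have come, the transition state is central.

How high is that summit? The climb to it comes out as a 9.5 kcal/mol barrier in electronic energy above the minimum at the reactant end of the path at B3LYP-D3(BJ)/def2-SVP in the gas phase. Beside it stands a 12.3 kcal/mol barrier in electronic energy above the minimum at the reactant end of the path at ωB97M-V/def2-TZVP//B3LYP-D3(BJ)/def2-SVP in the gas phase. For the height, the blind forecast of 24.0 kcal/mol for the barrier in electronic energy above the minimum at the reactant end of the path at B3LYP-D3(BJ)/def2-SVP in the gas phase lies 14.5 kcal/mol over the calculated value.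

Do C6-N8 and N3-C1 change together or one after the other? At the transition state, C6-N8 and N3-C1 are about equally far along. C6-N8 is half changed at 34% of the stretch of the path in which the bonds change, and N3-C1 is half changed at 36% of that stretch. The blind forecast that C6-N8 would change before N3-C1 along the path stays open: the calculation does not settle it. On the number of stages, the forecast that the path would run in one stage holds: the path has a single stage.

Past the summit, the same lengths and bond orders are the things to look at, along with the energy. 76% into the stretch of the path in which the bonds change, the electronic energy at B3LYP-D3(BJ)/def2-SVP in the gas phase stands at 10.9 kcal/mol below the minimum at the reactant end of the path; C6-N8 is 2.29 Å long (bond order 0.10), N3-C1 is 2.25 Å long (0.11). The point at 76% of that stretch is not the path's end: its energy stands 24.4 kcal/mol above the minimum at the product end of the path. The calculation finds a reaction energy in electronic energy between the minima at the two ends of the path at B3LYP-D3(BJ)/def2-SVP in the gas phase that comes to -35.3 kcal/mol.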